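The structures of `N#Cc1ccc([CH2:4]/[CH:5]=[CH:3]\[CH:9]=[CH2:1])cc1>>N#Cc1ccc(/[CH:4]=[CH:5]\[CH:3]=[CH:9]/[CH3:1])cc1` put a benzene ring on C4, and that ring carries a cyano group at the position opposite C4. As drawn, from left to right, this step is a [1,5]-sigmatropic hydrogen shift. In the reactant, C4 is a methylene carbon: it bears the ring, the named hydrogen H4, a second hydrogen and the chain that continues at C5. Counting C4, that chain has five carbons: C5 is double-bonded to C3, C3 is singly bonded to C9, and C9 is double-bonded to C1. C1 closes the chain as an unsubstituted methylene end with two hydrogens. C5, C3 and C9 each bear one hydrogen and no other group, and the double bond between C5 and C3 is drawn cis. The cyano group is the only substituent on the ring besides the chain, and it stands on a ring atom that takes no part in the bond changes. Between the two structures, H4 passes from one end of the chain to the other: H4-C4 breaks and H4-C1 forms. These are the only two bonds to hydrogen that change. The carbon skeleton keeps its connectivity, and no carbon-carbon bond forms or breaks. C4-C5 rises to a double bond and C3-C9 rises to a double bond, while C5-C3 drops to a single bond and C9-C1 drops to a single bond. In the product, C4 bears the ring and one hydrogen, and C1 is a methyl carbon holding the former H4. Both new double bonds are drawn cis, and the one at C4 stands directly on the ring. Barriers from the reactant at its lowest located minimum, in electronic energy, in the gas phase, on geometries optimised at B3LYP-D3(BJ)/def2-SVP. At B3LYP-D3(BJ)/def2-SVP this step's barrier is 33.1 kcal/mol, at ωB97M-V/def2-TZVP 37.6 kcal/mol: a move by +4.5 kcal/mol. Among the 502 steps of its class computed alike the median move is +3.3 kcal/mol; between +0.8 kcal/mol and +4.5 kcal/mol lie eight of ten: this step lies at the upper edge of that span. The barrier at B3LYP-D3(BJ)/def2-SVP with the class's median added came within 2.5 kcal/mol of the barrier at ωB97M-V/def2-TZVP in eight of ten or more of these steps: allow for as much on a next step of the class. Tried on this step: 36.4 kcal/mol expected, 37.6 kcal/mol found at ωB97M-V/def2-TZVP: off by 1.2 kcal/mol, inside the allowance.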